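`CO[C@:1]1(c2ccncc2)[CH:7]=[CH:9][C:3]1=O`

Double bonds have to be made between atoms that are already joined in the ring of the starting material, and one bond has to break, C3-C1, in this reaction: `CO[C@:1]1(c2ccncc2)[CH:7]=[CH:9][C:3]1=O>>CO/[C:1](c1ccncc1)=[CH:7]\[CH:9]=[C:3]=O`. As drawn, from left to right, this step is an electrocyclic ring opening of a cyclobutenone to a vinylketene.

The reactant is a four-membered carbon ring made up of C1, C7, C9 and C3. C3 is the carbonyl carbon: it has a double bond to its oxygen, carries no hydrogen, and is joined by single bonds to C1 and C9. C7 and C9 each carry one hydrogen and share the ring's double bond. C1 also carries no hydrogen. Besides its ring bonds to C7 and C3, it holds a methoxy group and a pyridine ring, which is attached through the carbon across from its nitrogen. With four different groups, C1 is a stereocentre, and the reactant is drawn with a defined configuration there.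

C3-C1 breaks, and this opens the ring. C3-C9 rises to a double bond, C7-C1 rises to a double bond, and C9-C7 drops to a single bond. The methoxy group and the pyridine ring stay on C1, and no bond inside either of them changes.

The product is an open chain. C3 now bears two double bonds, one to C9 and one to its oxygen, which makes up the ketene end. C1 is no longer a stereocentre. As drawn, the methoxy group and C9 stand on the same side of the new C7-C1 double bond, with the pyridine ring on the opposite side.

Counted from the minimum at the reactant end of the path; in this class one molecule passes through the saddle point; all at B3LYP-D3(BJ)/def2-SVP in the gas phase, the geometries and harmonic frequencies too. Added here is the change in zero-point energy, the energy that a molecule's vibrations keep even at absolute zero. In electronic energy 26.0 kcal/mol, with zero-point energy 24.4 kcal/mol: this reaction's correction comes to -1.6 kcal/mol. Over 96 counted reactions of the class: a median of -1.6 kcal/mol, -1.8 kcal/mol to -1.4 kcal/mol for four in five. For a further reaction of the class: its electronic barrier less 1.6 kcal/mol, margin 0.2 kcal/mol: enough in at least four of five counted reactions. Here: 26.0 kcal/mol less 1.6 kcal/mol leaves 24.4 kcal/mol, against 24.4 kcal/mol computed: 0.0 kcal/mol apart, inside the margin.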